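Read the structures first, and ask what sits on the reacting atoms in `c1cc(Cl)ccc1N1CCC(Oc2ccc(cc2)N2N=C(C(F)(F)F)[C@H]([C@@H]2[CH2:5])C)CC1.C(#N)[CH:1]=[CH2:9]>>c1c(N2[C@@H]([CH2:5][CH2:9][CH:1]C#N)[C@H](C)C(C(F)(F)F)=N2)ccc(c1)OC1CCN(c2ccc(Cl)cc2)CC1`. C5 is a methylene carbon with an unpaired electron, bonded to a ring carbon that also carries a ring nitrogen. The substrate's ring has five atoms, two of them adjacent nitrogens; its carbon-nitrogen double bond carries the trifluoromethyl group, and the other ring nitrogen carries an aryl group. In the acrylonitrile, C1 bears the cyano group and C9 is the bare methylene end of the double bond.

In kind, the step is an attack of a carbon radical on an alkene that carries an acceptor group.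

What has to change? C5-C9 forms, and C9-C1 turns into a single bond. In the product, C1 carries the unpaired electron beside the cyano group. How close do C5 and C9 stand at the saddle point, and how far has C9-C1 stretched there? Both questions need a calculated geometry.

The optimised saddle point shows C5-C9 measuring 2.34 Å at the saddle and a C9-C1 distance of 1.35 Å in the transition structure. For comparison, the same bond comes with C9-C1 measuring 1.33 Å at the path's start and a C9-C1 distance of 1.49 Å at the product end of the path. The new bond, for its part, shows C5-C9 at 1.54 Å at the end of the path.

What does this geometry cost, and where does the step finish? Those are questions of energy. Gas-phase free energy (1 atm, 298 K, Grimme's treatment of low modes) is meant, counted from the partners' complex. The source of the structures and energies is OrbMol v2, which is a neural network potential. The computation finds a 6.3 kcal/mol barrier for this step. For the step as a whole, it finds a -26.6 kcal/mol reaction energy, from the first minimum to the last. The barrier counts from a single conformer and arrangement of the partners, and a lower one is not ruled out. The potential was built to copy ωB97M-V with def2-TZVPD.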